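In `C/[CH:7]=[N:1]\[C:6](C)(O)[NH:4]C>>C[CH:7](/[N:1]=[C:6](\C)O)[NH:4]C`, the bond to be made is N4-C7 and the bond to be broken is C6-N4. A class here gathers steps in which the same bonds change; in this step a carbon-nitrogen bond forms, a carbon-nitrogen bond breaks, a carbon-nitrogen single bond becomes a double bond and a carbon-nitrogen double bond becomes a single bond; its fellow members are steps that start from one molecule, from a public data set, recomputed here. In the steps of one class the same bonds change and the same ones share an atom; the members have at most 10 non-hydrogen atoms. The reactant is an open chain in which C7 carries one hydrogen and a methyl group and is joined to N1 by a double bond. N1 is joined by a single bond to C6, which carries four groups: N1, a methyl group, a hydroxyl group and N4. N4 bears one hydrogen and a methyl group besides its bond to C6. The two carbons that exchange N4, C6 and C7, stand on either side of N1. C7-N1 drops to a single bond and C6-N1 rises to a double bond. At the saddle point the reacting atoms N1, C6, N4 and C7 form a ring of four atoms. New in the product are the bond from C7 to N4, which leaves C7 bearing N4, N1, a methyl group and one hydrogen, and the double bond from N1 to C6, which leaves C6 bearing a methyl group and a hydroxyl group beside N1. Gas phase, electronic energies, barriers from the minimum at the reactant end of the path; the geometries come from B3LYP-D3(BJ)/def2-SVP. This step's barrier reads 50.9 kcal/mol at B3LYP/def2-SVP and 50.8 kcal/mol at B3LYP-D3(BJ)/def2-SVP, a move by -0.1 kcal/mol. Eight of ten of the 116 steps of its class computed alike show a move between -2.3 kcal/mol and 0.0 kcal/mol, with a median of -0.7 kcal/mol: this step lies inside that span. Here the allowance outweighs the class's median move, -0.7 kcal/mol; take the barrier at B3LYP/def2-SVP of a next step computed alike and add the median of its class; the barrier at B3LYP-D3(BJ)/def2-SVP should lie within 1.6 kcal/mol of that: in the class itself that held for eight of ten or more of the steps. Left as it stands, this step's 50.9 kcal/mol at B3LYP/def2-SVP lies 0.1 kcal/mol from its barrier at B3LYP-D3(BJ)/def2-SVP; with the median added the sum reads 50.2 kcal/mol and misses by 0.6 kcal/mol: within the allowance; on this step the median added makes the miss larger, not smaller. This step is one of the 116 steps counted.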